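Start with what the drawings show. In `C[C:4](=O)[OH:8]` the carbonyl carbon C4 carries a methyl group, the carbonyl oxygen and the hydroxyl oxygen O8. In `C/[CH:1]=[CH:6]/N` the double bond runs between C1, which bears a methyl group, and C6, which bears the amino group. The product `C[C:4](=O)[C@@H:6](N)[C@H:1](C)[OH:8]` has the acetyl carbon C4 attached to C6 and the hydroxyl group attached to C1. Read as bonds, C4-C6 forms, O8-C1 forms and C4-O8 breaks, while C6-C1 drops to a single bond. The acid is thus split into an acetyl part and a hydroxyl part, and the two parts end up on neighbouring carbons, each of which becomes a stereocentre. At the saddle point the reacting atoms C4, C6, C1 and O8 form a ring of four atoms.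

The saddle point and the minima on both sides were optimised at B3LYP-D3(BJ)/def2-SVP in the gas phase; the other levels are single points on those structures. For somebody who wants to quote a barrier for this step, two things are open. How much does the number differ when the energy is taken at another level? And how high is the barrier at each of them?

A word on bookkeeping before any energy: barriers are counted from the separated molecules; unless something else is named they are given in electronic energy, in the gas phase, at B3LYP-D3(BJ)/def2-SVP.

The shifts come before the barriers. For the single points with the triple-zeta basis, going from B3LYP-D3(BJ)/def2-SVP to M06-2X/def2-TZVP//B3LYP-D3(BJ)/def2-SVP, in electronic energy in the gas phase, raises the barrier, counted from the separated molecules, by 5.3 kcal/mol. For the third level, going from B3LYP-D3(BJ)/def2-SVP to ωB97M-V/def2-TZVP//B3LYP-D3(BJ)/def2-SVP, in electronic energy in the gas phase, raises the barrier, counted from the separated molecules, by 2.3 kcal/mol.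

Now the barriers themselves, in the same order of levels: with the saddle point and the minima on both sides kept as optimised at B3LYP-D3(BJ)/def2-SVP, the barrier in electronic energy above the separated molecules in the gas phase comes to 54.1 kcal/mol at B3LYP-D3(BJ)/def2-SVP, 59.4 kcal/mol at M06-2X/def2-TZVP and 56.4 kcal/mol at ωB97M-V/def2-TZVP.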